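The bonds to be made in `C[N-:5][N+:1]#[C:2]c1ccccc1.COC(=O)[C:4]#[N:6]>>COC(=O)[c:4]1[n:5](C)[n:1][c:2](-c2ccccc2)[n:6]1` are C2-N6 and N5-C4, and none has to be broken outright. C2-N1 and N6-C4 are drawn as triple bonds in the reactants and stand as ring bonds in the product. In the first reactant, N1 lies between N5, which bears the formal negative charge and the methyl group, and C2, which bears the phenyl group; N1 itself carries the formal positive charge. In the second reactant, the ester group stands on C4, and N6 is the nitrogen of the cyano group. The product ring has five atoms: C4, N5, N1, C2 and N6. As drawn, from left to right, this step is a 1,3-dipolar cycloaddition of a nitrile imine to a cyano group.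

The saddle point and the minima on both sides of it were optimised at B3LYP-D3(BJ)/def2-SVP in gas phase; every other level is a single point on those geometries. What barrier separates the complex from the ring? How far does that number differ from level to level? And what reaction energy does each level give? Unless something else is named, barriers are counted from the complex of the two partners and given in electronic energy, in the gas phase, at B3LYP-D3(BJ)/def2-SVP. The saddle point of this step carries a barrier of 8.6 kcal/mol at B3LYP-D3(BJ)/def2-SVP in the gas phase, in electronic energy, above the complex of the two partners.

With the basis set changed and the functional kept, the same geometries carry a barrier of 7.2 kcal/mol at B3LYP-D3(BJ)/6-31G(d)//B3LYP-D3(BJ)/def2-SVP in the gas phase, in electronic energy, above the complex of the two partners. With both functional and basis set changed, the same geometries yield a barrier of 6.8 kcal/mol at PBE0-D3(BJ)/def2-TZVP//B3LYP-D3(BJ)/def2-SVP in the gas phase, in electronic energy, above the complex of the two partners. With the basis set kept and the functional changed, the calculation arrives at a barrier of 10.8 kcal/mol at ωB97X-D/def2-SVP//B3LYP-D3(BJ)/def2-SVP in the gas phase, in electronic energy, above the complex of the two partners.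

Now the whole path, as far as the ring. The geometry's own level assigns it a -83.1 kcal/mol reaction energy at B3LYP-D3(BJ)/def2-SVP in the gas phase, in electronic energy, between the minima at the two ends of the path. On the same geometries, the changed basis set yields a -82.3 kcal/mol reaction energy at B3LYP-D3(BJ)/6-31G(d)//B3LYP-D3(BJ)/def2-SVP in the gas phase, in electronic energy, between the minima at the two ends of the path. Changing both functional and basis set leads to a -90.5 kcal/mol reaction energy at PBE0-D3(BJ)/def2-TZVP//B3LYP-D3(BJ)/def2-SVP in the gas phase, in electronic energy, between the minima at the two ends of the path. On those geometries, the remaining level assigns the path a -93.5 kcal/mol reaction energy at ωB97X-D/def2-SVP//B3LYP-D3(BJ)/def2-SVP in the gas phase, in electronic energy, between the minima at the two ends of the path.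

What separates each barrier from the one at the geometry's own level? For the changed basis set, going from B3LYP-D3(BJ)/def2-SVP to B3LYP-D3(BJ)/6-31G(d)//B3LYP-D3(BJ)/def2-SVP, in electronic energy in the gas phase, lowers the barrier, counted from the complex of the two partners, by 1.4 kcal/mol. Where functional and basis set both change, going from B3LYP-D3(BJ)/def2-SVP to PBE0-D3(BJ)/def2-TZVP//B3LYP-D3(BJ)/def2-SVP, in electronic energy in the gas phase, lowers the barrier, counted from the complex of the two partners, by 1.8 kcal/mol. For the remaining level, going from B3LYP-D3(BJ)/def2-SVP to ωB97X-D/def2-SVP//B3LYP-D3(BJ)/def2-SVP, in electronic energy in the gas phase, raises the barrier, counted from the complex of the two partners, by 2.2 kcal/mol. Outside that comparison, ωB97M-V/def2-TZVP, which benchmarks usually find more accurate, gives this step a reaction energy of -87.9 kcal/mol on the same geometries.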